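What happens in `COC(OC)/[CH:2]=[CH:5]/[C:7](C)(C)[O:6][C:1]#[N:4]>>COC(OC)[C@H:2]([CH:5]=[C:7](C)C)[N:4]=[C:1]=[O:6]`, and how high is the barrier?

Let us start where the forecaster started. On sight of the structures the forecaster pictured O6, C1, N4, C2, C5 and C7 as one cyclic array of six atoms.

The step drawn here, read from left to right, is a [3,3]-sigmatropic rearrangement of an allylic cyanate or thiocyanate to an isocyanate or isothiocyanate.

Now read the drawing slowly. O6 sits on C1, and C1 is triply bonded to N4. C7 carries O6 and two methyl groups, while C2 carries the carbon with two methoxy groups and shares the double bond with C5. O6-C7 breaks and N4-C2 forms. C5-C2 drops to a single bond, while C7-C5 and C1-O6 each rise to a double bond. The triple bond between C1 and N4 becomes a double bond in the product.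

From here the forecaster moved on to the transition state. The forecaster reasoned that a tertiary C7 would weaken O6-C7. It expected O6-C7 to be the longer distance at the transition state and N4-C2 the shorter one, and it guessed a value for each. The forecaster argued that an exothermic step would pull the transition state toward the reactant side. It reasoned that the weak tertiary bond would push bond breaking further along. The forecaster concluded that these effects would roughly balance and that the transition state would be central. The forecaster also reasoned that the tertiary leaving carbon would lower the barrier, and it guessed a figure for the electronic energy.

With that in mind, we can turn to the calculation, one question at a time. We need an energy scale, and energies are given in electronic energy at ωB97M-V/def2-TZVP//B3LYP-D3(BJ)/def2-SVP in the gas phase and a barrier is counted from the reactant at its lowest located minimum, unless something else is named. Across the whole step the computed profile has a reaction energy of -24.0 kcal/mol in electronic energy between the reactant and the product, each at its lowest located minimum at ωB97M-V/def2-TZVP//B3LYP-D3(BJ)/def2-SVP in the gas phase. Between the two ends lies a saddle point with a single imaginary frequency of 197i cm-1. The climb to it is a barrier that comes to 16.8 kcal/mol in electronic energy above the reactant at its lowest located minimum at ωB97M-V/def2-TZVP//B3LYP-D3(BJ)/def2-SVP in the gas phase. The blind forecast of 23.0 kcal/mol for the barrier in electronic energy above the reactant at its lowest located minimum at ωB97M-V/def2-TZVP//B3LYP-D3(BJ)/def2-SVP in the gas phase was 6.2 kcal/mol too high.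

Now the geometry, beginning with the breaking bond. The calculation has O6-C7 measuring 1.51 Å at the reactant end of the path, then O6-C7 measuring 2.15 Å at the transition state. The forecast of 2.25 Å for O6-C7 was 0.10 Å too long, which counts as a hit.

The forming bond is the next one to inspect, and the optimised structure has N4-C2 measuring 2.49 Å. The forecast of 2.15 Å for N4-C2 was 0.34 Å too short. The path then carries on to N4-C2 measuring 1.45 Å at the product end of the path.

Lengths are one measure, and bond orders are another. Charges are IAO charges and bond orders are Wiberg bond orders in the IAO basis, at B3LYP-D3(BJ)/def2-SVP. How far has each bond come? The two reacting bonds show O6-C7 with a bond order of 0.25 at the transition state and N4-C2 with a bond order of 0.16. Around the ring we find C1-O6 with a bond order of 1.53 and C7-C5 with a bond order of 1.33. The remaining pair shows N4-C1 with a bond order of 2.37 and C5-C2 with a bond order of 1.58. O6-C7 stands at 69% of its change in bond order, and N4-C2 stands at 16% of its change in bond order. At the transition state, O6-C7 is further along than N4-C2. The motion over the saddle point tells its own part of this: O6-C7 makes up 57% of the stretching of the two forming and breaking bonds in the imaginary mode, and N4-C2 makes up 43% of the stretching of the two forming and breaking bonds in the imaginary mode. The path runs in one stage, and the step has a synchronicity of 0.38 at the transition state.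

One question remains, the position of the transition state along the path. The two forming and breaking bonds have made 42% of their change in bond order on average at the transition state. The blind forecast that the transition state would be central holds: the transition state is central.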